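Question: for the addition of `[CH2:3]=[CH:1]/[CH:2]=[CH:5]/Cl` to `N#C/[CH:8]=[CH:4]/C#N`, how does the computed barrier depend on the level at which the energy is evaluated?

Answer. Two bonds have to be made: C3-C8 forms and C5-C4 forms. No bond is broken outright. Within the chlorinated partner, C3-C1 drops to a single bond, C2-C5 drops to a single bond, and C1-C2 rises to a double bond. In the partner that carries the two cyano groups, C8-C4 drops to a single bond. The labelled equation is `Cl/[CH:5]=[CH:2]/[CH:1]=[CH2:3].N#C/[CH:8]=[CH:4]/C#N>>N#C[C@H:8]1[CH2:3][CH:1]=[CH:2][C@@H:5](Cl)[C@@H:4]1C#N`. C5 bears the chlorine, C3 is the methylene end, and C8 and C4 each bear one cyano group. In the product `N#C[C@H:4]1[C@H:5](Cl)[CH:2]=[CH:1][CH2:3][C@@H:8]1C#N` the chlorine on C5 stands next to the cyano group on C4. At the saddle point the reacting atoms C1, C2, C5, C4, C8 and C3 form a ring of six atoms.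

The saddle point and the minima on both sides of it were optimised at B3LYP-D3(BJ)/def2-SVP in the gas phase. Each other level is a single point on those structures. What does going to each of the other two levels do to the barrier, and by how much? What are the barriers themselves?

The convention comes before any energy: what follows is electronic energy at B3LYP-D3(BJ)/def2-SVP in the gas phase wherever nothing else is named, with each barrier counted from the separated molecules.

The shifts are taken with the basis set changed, then with the other named level on the original basis set. For the basis set, going from B3LYP-D3(BJ)/def2-SVP to B3LYP-D3(BJ)/def2-TZVP//B3LYP-D3(BJ)/def2-SVP, in electronic energy in the gas phase, raises the barrier, counted from the separated molecules, by 3.3 kcal/mol. For the remaining level, going from B3LYP-D3(BJ)/def2-SVP to ωB97X-D/def2-SVP//B3LYP-D3(BJ)/def2-SVP, in electronic energy in the gas phase, raises the barrier, counted from the separated molecules, by 4.3 kcal/mol.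

Now the barriers, in the same order of levels. At the geometry's own level the calculation gives a barrier in electronic energy above the separated molecules at B3LYP-D3(BJ)/def2-SVP in the gas phase that comes to 11.0 kcal/mol. The single points on the same structures yield a barrier in electronic energy above the separated molecules at B3LYP-D3(BJ)/def2-TZVP//B3LYP-D3(BJ)/def2-SVP in the gas phase that comes to 14.2 kcal/mol. The third evaluation delivers a barrier in electronic energy above the separated molecules at ωB97X-D/def2-SVP//B3LYP-D3(BJ)/def2-SVP in the gas phase that comes to 15.2 kcal/mol.

The reaction energies are a separate matter, again level by level. For product against the two reactants the computed value is a -41.7 kcal/mol reaction energy in electronic energy between the separate, relaxed molecules of the two sides at B3LYP-D3(BJ)/def2-SVP in the gas phase. Next comes a -35.1 kcal/mol reaction energy in electronic energy between the separate, relaxed molecules of the two sides at B3LYP-D3(BJ)/def2-TZVP//B3LYP-D3(BJ)/def2-SVP in the gas phase. The list closes with a -49.7 kcal/mol reaction energy in electronic energy between the separate, relaxed molecules of the two sides at ωB97X-D/def2-SVP//B3LYP-D3(BJ)/def2-SVP in the gas phase. Outside that comparison, ωB97M-V/def2-TZVP, which benchmarks usually find more accurate, gives this step a barrier of 16.8 kcal/mol and a reaction energy of -45.6 kcal/mol on the same geometries.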